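What exactly changes, atom by atom, when this open chain closes to a ring?

Start from the groups as drawn in `CO[C:7](=[O:8])[N-:2][N+:3]#[C:1]C1CCC1>>CO[c:7]1[o:8][c:1](C2CCC2)[n:3][n:2]1`: a cyclobutyl group sits on C1, and a methoxy group sits on C7, which also carries O8 and N2.

The step drawn here, read from left to right, is a ring closure of an N-acyl nitrile imine to a 1,3,4-oxadiazole. The ring closes through the carbonyl oxygen of the alkoxycarbonyl group on nitrogen, not through that group's alkoxy oxygen.

The reactant is an open chain that runs from C7 through N2 and N3 to C1. It bears a formal minus charge on N2 and a formal plus charge on N3. C7 holds O8 by a double bond and N2 by a single bond, while N3 is joined to C1 by a triple bond. The product is a five-membered ring of one oxygen, two nitrogens and two carbons, and it bears no formal charges. C1-O8 is the one new bond, and no pair of bonded atoms comes apart. C1 has two neighbours in the reactant and three in the product: the cyclobutyl carbon, N3 and O8. Written with localised bonds, the ring shows three further changes. N2-C7 rises to a double bond. C7-O8 drops to a single bond. C1-N3 goes from a triple bond to a double bond.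

The two levels differ in how the energy is computed, not in the structures: the geometries are those of B3LYP-D3(BJ)/def2-SVP; all energies are electronic energies in the gas phase; by reaction energy is meant the difference between the reactant and the product, each at its lowest located minimum. The reaction energy of this step is -26.0 kcal/mol at M06-2X/def2-TZVP, -29.2 kcal/mol at ωB97M-V/def2-TZVP: the reaction energy shifts by -3.2 kcal/mol. In this class, with 134 steps counted, the shift has a median of -3.3 kcal/mol, eight of ten from -3.6 kcal/mol to -3.1 kcal/mol; this step, one of those counted, lies inside that span. On a further step of the class, the estimate of the reaction energy at ωB97M-V/def2-TZVP is the value at M06-2X/def2-TZVP less 3.3 kcal/mol, usually to within 0.3 kcal/mol, as far as that span reaches from the median; such a margin covers the move from one level to the other and says nothing of the error left at the second. Applied to this step, the rule turns -26.0 kcal/mol into -29.3 kcal/mol (less 3.3 kcal/mol); the value computed at ωB97M-V/def2-TZVP is -29.2 kcal/mol; the difference, 0.1 kcal/mol, is inside the margin.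

How often such an estimate holds was counted on some computed cases of the class; for further cases it may hold less often.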